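In `CO[C:6]([N-:9][N+:2]#[C:8]C)=[O:4]>>CO[c:6]1[n:9][n:2][c:8](C)[o:4]1`, C8-O4 is the one bond to be made, and the set of bonds to be broken is empty. As drawn, from left to right, this step is a ring closure of an N-acyl nitrile imine to a 1,3,4-oxadiazole. The ring closes through the carbonyl oxygen of the alkoxycarbonyl group on nitrogen, not through that group's alkoxy oxygen. The reactant is an open chain with formal charges: N2 carries the plus charge and N9 the minus charge. C8 bears a methyl group and is triply bonded to N2, and N2 is joined to N9. N9 bears C6, the carbonyl carbon, which holds O4 by a double bond and also carries a methoxy group. The product is a neutral five-membered ring. Its ring oxygen is O4, bonded to both C6 and C8. N9-C6 rises to a double bond. C6-O4 drops to a single bond. The triple bond C8-N2 of the reactant is a double bond in the product. A reaction energy is the difference between the reactant and the product, each at its lowest located minimum; both levels are run on one set of geometries, from B3LYP-D3(BJ)/def2-SVP; the comparison is of electronic energies in the gas phase. For this step the calculation gives a reaction energy of -21.8 kcal/mol at B3LYP-D3(BJ)/def2-SVP and of -21.3 kcal/mol at B3LYP-D3(BJ)/def2-TZVP, a shift of +0.5 kcal/mol. Among the 134 steps counted for this class, the shift has its median at +0.9 kcal/mol; +0.1 kcal/mol to +1.4 kcal/mol holds eight of ten; this step, one of those counted, lies inside that span. On a further step of the class, its reaction energy at B3LYP-D3(BJ)/def2-SVP plus 0.9 kcal/mol stands for the one at B3LYP-D3(BJ)/def2-TZVP, with a margin of 0.8 kcal/mol (how far the span above reaches from its median); the margin is on the shift between the two levels alone, not on how accurate either level is. For this step the rule yields -21.8 kcal/mol plus 0.9 kcal/mol, that is -20.9 kcal/mol; at B3LYP-D3(BJ)/def2-TZVP the calculation gives -21.3 kcal/mol, a gap of 0.4 kcal/mol, inside the margin. B3LYP-D3(BJ)/def2-TZVP puts this step's reaction energy too high: on the same geometries ωB97M-V/def2-TZVP gives -30.1 kcal/mol.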